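`CC(C)(C)/[CH:3]=[CH:5]/[CH2:4][SiH:6](C)C>>CC(C)(C)[C@H:3]([SiH:6](C)C)[CH:5]=[CH2:4]`

`C[SiH:6](C)[CH2:4]/[CH:5]=[CH:3]/F>>C[SiH:6](C)[C@H:3](F)[CH:5]=[CH2:4]`

Read from left to right, both reactions drawn here are of one class: each is a 1,3-silyl shift of an allylsilane.

What stays the same in both reactions is the reacting frame. Each reactant has a chain of three carbons, C4, C5 and C3, with a double bond between C5 and C3 and a methylene group at C4. That methylene carbon bears a silyl group: Si6 carries two methyl groups and one hydrogen, and all three stay on silicon from reactant to product. In both reactions the Si6-C3 bond forms and the Si6-C4 bond breaks. Within the chain, C5-C3 drops to a single bond and C4-C5 rises to a double bond. The one group that is changed is the substituent on C3: the tert-butyl member has a tert-butyl group there, and the fluoro member has a fluorine atom. It stands directly on a reacting atom, the carbon at which the new bond to silicon forms, and it stays on that carbon. Each product is a terminal alkene in which C4 is the methylene end. C3 now bears the vinyl group, the dimethylsilyl group, a hydrogen and the varied group, and it is drawn as a stereocentre.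

For either member a barrier is the height above the reactant at its lowest located minimum; the level B3LYP-D3(BJ)/def2-SVP and the gas phase apply to every barrier here; two barriers that lie 1.0 kcal/mol or less apart count as too close to call; the geometries come from B3LYP-D3(BJ)/def2-SVP for both kinds of energy, the harmonic frequencies from the same level; the free energies are for 298.15 K, each molecule taken as an ideal gas at 1 atm.

In electronic energy the calculation gives 52.1 kcal/mol for the tert-butyl member and 56.0 kcal/mol for the fluoro member: the two lie 3.9 kcal/mol apart, and the tert-butyl member has the lower barrier.

The barriers in free energy are 52.7 kcal/mol for the tert-butyl member and 55.5 kcal/mol for the fluoro member: the tert-butyl member has the lower barrier, by 2.8 kcal/mol.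

Between electronic energy and free energy the two barriers move by +0.6 kcal/mol (the tert-butyl member) and -0.5 kcal/mol (the fluoro member); with its sign, as the fluoro member's barrier less the tert-butyl member's, the gap reads +3.9 kcal/mol and then +2.8 kcal/mol: a move of 1.1 kcal/mol.

Over 245 counted pairs, made of 186 reactions of this class, by size, the median move is 0.4 kcal/mol for a barrier and 0.3 kcal/mol for a gap, and eight gaps of ten move by 0.6 kcal/mol or less; where the gap is called in electronic energy, in 158 pairs, the order holds in free energy in 145, turns in none and is too close to call in 13; this pair is among those counted.

When a further pair of the class is taken up, the estimate of the gap in free energy is the gap in electronic energy, to within 0.6 kcal/mol in eight cases of ten; a barrier by itself moves by 0.4 kcal/mol in the median, more than a gap (0.3 kcal/mol) but less than twice as far; these numbers are on the change of the kind of energy alone, not on how true the harmonic treatment is.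

For this pair the gap's move is 1.1 kcal/mol: beyond the 0.6 kcal/mol that covers eight cases of ten; the pair's order holds: the tert-butyl member has the lower barrier in electronic energy and in free energy.

How often such an estimate holds was counted on some computed cases of the class; for further cases it may hold less often.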